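`c12c([nH]cc2[S:1][CH:7]2[CH2:4][CH2:3][N:2](C(C)=O)[CH2:6][CH2:5]2)ccc(Cl)c1`

Start with the rings: an indole, whose benzene ring carries a chlorine and is fused to a pyrrole ring, and a separate piperidine ring, with the sulfur S1 as the only link between them, bonded to a pyrrole carbon and to C7. Here is the molecule: `c12c([nH]cc2[S:1][CH:7]2[CH2:4][CH2:3][N:2](C(C)=O)[CH2:6][CH2:5]2)ccc(Cl)c1`. Read the moving part off the drawing: the atoms C3-C4-C7-C5-C6-N2, which close the ring that carries the acetyl group on N2. What does that ring do? What happens here is a piperidine ring passing out of its chair. S1 on C7 is axial in the starting chair. The path starts from this chair, which need not be the lower one. A neural network potential named OrbMol v2 gave both geometries and energies.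

The forecaster began from the crest the ring had to cross, a half-chair-like shape in which several ring torsions were driven towards eclipsing at once, and took a plain carbocycle as the reference point. The acetyl group came next: the lone pair of N2 was delocalised into the carbonyl, which left N2 nearly planar, made the torsions about C3-N2 and C6-N2 soft, and gave N2 no axial hydrogen to eclipse. Against that, the forecaster weighed the resistance of the amide plane to puckering at N2 and the press of the carbonyl oxygen and methyl group on the equatorial hydrogens of C3 and C6, and judged the net effect a modest reduction. The sulfur on C7 seemed only a mild burden, its long carbon bonds easing its contact with the axial hydrogens on C3 and C6, and some of that strain was thought to be released on the way up. The chloroindole, however, might fold over the ring in the gas phase and lose part of that dispersion contact as the ring distorted, which offset the release. The final call was a barrier slightly below the carbocycle value, with the crest reached by flattening around C4-C7-C5.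

What did the calculation find? The two minima are a chair and a twist-boat. The potential mimics ωB97M-V with def2-TZVPD. How tall is the crest? The zero is the first minimum, in gas-phase electronic energy. The path passes over a 7.8 kcal/mol barrier. The barrier belongs to one starting conformer. For the barrier the guess came to 9.8 kcal/mol, 2.0 kcal/mol too high. Where does the path end? The end lies at 0.6 kcal/mol against the start, which counts as level. And the ring itself? At the saddle point the ring's puckering amplitude comes to 0.55 Å; it is 0.53 Å in the chair and 0.75 Å in the twist-boat. What happens at the acetyl-bearing nitrogen? The total of the bond angles around N2 goes from about 355° in the chair to 360° at the saddle point and to about 360° in the twist-boat. Where does that leave you? This is the first leg of a ring inversion; the way on to the other chair was not computed.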